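Given `C[CH:6]=[CH2:7].N=[C:9]=[O:5]>>[H]/N=[C:9]1/[O:5][CH:6](C)[CH2:7]1`, what has to happen to C7-C9, C6-O5, C6-C7 and C9-O5, and how high is the barrier of this step?

In this step a carbon-carbon bond forms, a carbon-oxygen bond forms, a carbon-carbon double bond becomes a single bond and a carbon-oxygen double bond becomes a single bond; the steps of its class, steps that start from two molecules, taken from a public data set and computed anew, all share this pattern of bonds between the same elements. The class takes in which changing bonds share an atom and leaves out all else in a structure; in size the members go up to 10 non-hydrogen atoms.

Let us take those four bonds by their labels and then look at the atoms that carry them. C7-C9 forms, and it joins the two molecules at one end of the alkene. C6-O5 forms, and it joins them at the other end. C6-C7 drops to a single bond. C9-O5 drops to a single bond as well.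

Now for the two molecules themselves. The alkene is propene, with C6 and C7 as its doubly bonded carbons. C6 carries a methyl group and one hydrogen, while C7 is a methylene end with two hydrogens. The partner is isocyanic acid. Its central carbon, C9, is doubly bonded to O5 on one side and to a nitrogen on the other, and that nitrogen bears one hydrogen.

What is new in the product is a four-membered ring made of C6, C7, C9 and O5. C6 now bears O5 beside its methyl group and hydrogen. The methylene carbon C7 now bears C9. O5 now links two carbons, and C9 carries the double bond to nitrogen outside the ring.

B3LYP-D3(BJ)/def2-SVP for energies, geometries and harmonic frequencies alike, ideal gases at 298.15 K and 1 atm each; in this class two molecules meet at the saddle point, and barriers count from the separated molecules. A free energy of activation holds more than the electronic barrier: the changes in zero-point energy and thermal enthalpy, and the entropy change times minus the temperature. This step has an electronic barrier of 47.8 kcal/mol; in free energy it stands at 60.2 kcal/mol: a correction of +12.4 kcal/mol. +12.1 kcal/mol is the entropy term by itself: where two molecules moved and turned freely, one unit does so at the saddle point, and the rest has become vibration. 181 steps counted for the class: a median correction of +13.7 kcal/mol, four in five between +12.1 kcal/mol and +15.3 kcal/mol; this step's correction lies inside that range. For a further step of the class: its electronic barrier plus 13.7 kcal/mol, margin 1.6 kcal/mol: enough in at least four of five counted steps. Checked on this step itself: 61.5 kcal/mol from the rule, 60.2 kcal/mol from the calculation, a distance of 1.3 kcal/mol, inside the margin.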